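Bonds to make and break, with the labels as in `C=[C:7]1[O:8][C:9](=O)[C@:2]1(C)C(=O)OCC>>C=[C:7]=[O:8].CCOC(=O)[C:2](C)=[C:9]=O`: C2-C7 and C9-O8 break, and no pair of atoms that starts apart ends up bonded. As drawn, from left to right, this step is a [2+2] cycloreversion of a 4-alkylidene beta-lactone to two ketenes. The reactant is `C=[C:7]1[O:8][C:9](=O)[C@:2]1(C)C(=O)OCC`, and its ring has four atoms, in the order C2, C7, O8, C9. C9 is the lactone carbonyl carbon and O8 is the ring oxygen. C7 is the alkylidene carbon, with a methylene group double-bonded to it. C2 is a quaternary stereocentre, and a methyl group and an ethyl ester group sit on it. Cutting C2-C7 and C9-O8 divides the ring into two pairs of atoms, C7 with O8 and C2 with C9. The first pair ends up in `C=[C:7]=[O:8]`, the parent ketene, where O8-C7 rises to a double bond and C7 is the central carbon between the methylene carbon and O8. The second pair ends up in `CCOC(=O)[C:2](C)=[C:9]=O`, a ketene with two substituents on its terminal carbon, where C2-C9 rises to a double bond and the former lactone carbonyl carbon C9 is the central carbon. The stereocentre of the reactant is gone on the product side: C2 is a doubly bonded carbon there, with no stereo mark in the drawing. In this class one molecule becomes two; a single level serves throughout, B3LYP-D3(BJ)/def2-SVP in the gas phase, for geometries and harmonic frequencies too; for both reaction energies the reactant side's energy is taken off the product side's: a difference between the separate, relaxed molecules of the two sides; free energies are for ideal gases at 298.15 K, each species at 1 atm. A correction of -17.1 kcal/mol leads from this step's reaction energy of 21.3 kcal/mol in electronic energy to 4.2 kcal/mol in free energy. By itself the entropy term is -13.9 kcal/mol: each of the two products has translation and rotation of its own, where the one reactant had a single share; beside the entropy term stands -3.2 kcal/mol of zero-point energy and thermal enthalpy. Over all 8,144 computed steps in which one molecule becomes two, whatever their class, none larger than 24 non-hydrogen atoms, the corrections have their median at -15.1 kcal/mol; -17.1 kcal/mol to -13.3 kcal/mol holds four in five; without a class to go by, the estimate is the electronic reaction energy less 15.1 kcal/mol, give or take 2.0 kcal/mol. That margin comes from the steps counted, most of which lose a small molecule, and does not hold for every class: many steps that split a molecule take off about 18 kcal/mol. -17.2 kcal/mol is the median correction of 54 counted steps of this one class; four in five of them lie from -17.7 kcal/mol to -16.9 kcal/mol; the step told here stands inside that range. The reaction energy in free energy of a further step of this class is estimated by its electronic reaction energy less 17.2 kcal/mol, the margin being 0.5 kcal/mol, that range's farthest reach from its median; both margins are on the correction between the two kinds of energy, neither on the level's own error. On this step the coarser rule gives 6.2 kcal/mol against 4.2 kcal/mol computed: 2.0 kcal/mol apart, inside the coarser rule's margin of 2.0 kcal/mol. The class's rule, worked likewise: 21.3 kcal/mol less 17.2 kcal/mol gives 4.1 kcal/mol, 0.1 kcal/mol from the computed 4.2 kcal/mol, inside the class's margin of 0.5 kcal/mol; the nearer estimate is the class's.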